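`CC(C)C[CH2:7][CH2:8][S@@+:5](C)[CH2-:3]`

Bonds to track: H7-C3, H7-C7 and C8-S5, in `CC(C)C[CH2:7][CH2:8][S@@+:5](C)[CH2-:3]>>C[S:5][CH3:3].CC(C)C[CH:7]=[CH2:8]`.

The step drawn here, read from left to right, is an alpha',beta elimination of a free sulfonium ylide over five centres, the ylide carbon taking the beta hydrogen, giving an alkene and a sulfide.

The one reactant, `[CH2-:3][S@+:5](C)[CH2:8][CH2:7]CC(C)C`, is the ylide: S5 is a sulfonium centre with a formal positive charge, bonded to C3, a methylene carbon with a formal negative charge. S5 is drawn with a defined configuration. The alkyl chain on S5 begins at the methylene carbon C8. The next carbon out, C7, bears H7 and an isobutyl group. The product side has two neutral molecules: dimethyl sulfide, `C[S:5][CH3:3]`, and the alkene `[CH2:8]=[CH:7]CC(C)C`. New on the product side is H7-C3, and C3 ends as a methyl group on sulfur. H7-C7 breaks. C8-S5 is lost, which takes the sulfur off the chain. C7-C8 rises to a double bond, with C8 as the methylene end. The formal charges on S5 and C3 are gone on the product side.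

Energies, geometries and harmonic frequencies alike come from B3LYP-D3(BJ)/def2-SVP, gas phase; in this class one molecule becomes two; for both reaction energies the reactant side's energy is taken off the product side's: a difference between the separate, relaxed molecules of the two sides. This step has an electronic reaction energy of -31.3 kcal/mol; with zero-point energy it stands at -32.7 kcal/mol: a correction of -1.4 kcal/mol. Zero-point energy is what vibrations hold even at absolute zero; one molecule ends as two, so some vibrations have turned into free motion, and the product side holds less zero-point energy. Leaving the class aside and counting all 8,144 computed steps in which one molecule becomes two, none larger than 24 non-hydrogen atoms, the median correction is -3.8 kcal/mol, four in five from -5.0 kcal/mol to -2.4 kcal/mol; for a step whose class is not counted, that gives: electronic reaction energy less 3.8 kcal/mol, margin 1.4 kcal/mol. -1.2 kcal/mol is the median correction of 50 counted steps of this one class; four in five of them lie from -1.7 kcal/mol to -1.0 kcal/mol; this step lies inside that range. The class's rule gives a further step's reaction energy with zero-point energy as its electronic reaction energy less 1.2 kcal/mol, give or take 0.5 kcal/mol, that range's farthest reach from its median; what the margin covers is the correction's spread, not the error of a reaction energy. For this step the count of molecules alone leads to -35.1 kcal/mol, the calculation to -32.7 kcal/mol: a gap of 2.4 kcal/mol, outside the count's margin of 1.4 kcal/mol. By the class's median, -31.3 kcal/mol less 1.2 kcal/mol, the estimate for this step is -32.5 kcal/mol: a gap of 0.2 kcal/mol to the computed -32.7 kcal/mol, inside the class's margin of 0.5 kcal/mol; on this step the class's rule is the closer of the two.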